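`C[N-:4][N+:9]#[C:8]C(F)(F)F.CS(=O)(=O)/[CH:6]=[CH:3]/C`

Notes to self, one step, two molecules. Start with the left-hand molecule, a chain of C8, N9 and N4. C8 carries a trifluoromethyl group and N4 carries a methyl group. N4 bears the formal negative charge, N9 the formal positive one, and C8-N9 is drawn as a triple bond. The other molecule is an alkene with C6 and C3 as its two carbons. C6 holds a methylsulfonyl group, so a sulfur stands right next to that reacting carbon. C3 holds a methyl group, and each of the two carbons keeps one hydrogen. The two groups stand trans as drawn.

The reaction as drawn: `C[N-:4][N+:9]#[C:8]C(F)(F)F.CS(=O)(=O)/[CH:6]=[CH:3]/C>>CS(=O)(=O)[C@@H:6]1[C:8](C(F)(F)F)=[N:9][N:4](C)[C@H:3]1C`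

The step drawn here, read from left to right, is a 1,3-dipolar cycloaddition of a nitrile imine to an alkene.

Reading across the arrow, C8 is now bonded to C6 and N4 to C3, so two new bonds form: C8-C6 and N4-C3. C6-C3 drops to a single bond. C8-N9 is drawn as a double bond on the right. Every substituent stays on its atom: the trifluoromethyl group on C8, the methylsulfonyl group on C6, and the methyl groups on C3 and N4.

The product as drawn holds a five-membered ring with two neighbouring nitrogens.

Conventions for these notes: the level here is B3LYP-D3(BJ)/def2-SVP in the gas phase and the kind of energy electronic energy, save where another is named; a barrier is measured from the complex of the two partners. For the bonds, by bond order is meant the Wiberg bond order in the IAO basis, by charge the IAO charge. What I want from the path is where the transition state lies, how high it stands, and how far the forming bonds have come there.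

The path runs in one stage. The atoms to watch are C8, C6, N4 and C3: at 24% of the stretch of the path in which the bonds change the electronic energy at B3LYP-D3(BJ)/def2-SVP in the gas phase is 4.9 kcal/mol above the complex of the two partners, with C8-C6 at 2.47 Å (bond order 0.12), N4-C3 at 2.53 Å (0.13).

Where does the transition state lie? The transition state lies at 38% of the stretch of the path in which the bonds change.

How high is the climb? In the calculation that comes to a barrier of 5.9 kcal/mol at B3LYP-D3(BJ)/def2-SVP in the gas phase, in electronic energy, above the complex of the two partners, and beside it stands a barrier of 7.9 kcal/mol at ωB97M-V/def2-TZVP//B3LYP-D3(BJ)/def2-SVP in the gas phase, in electronic energy, above the complex of the two partners.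

How far have the forming bonds come at that point? The two forming bonds have made 23% of their change in bond order at the transition state, on average: by that measure (under 40% early, over 60% late) it is early; where it lies on the way, in per cent of the stretch, is another measure.

Now C8-C6 and N4-C3 again: at 99% of the stretch of the path in which the bonds change the electronic energy at B3LYP-D3(BJ)/def2-SVP in the gas phase is 41.8 kcal/mol below the complex of the two partners, with C8-C6 at 1.62 Å (bond order 0.95), N4-C3 at 1.61 Å (0.90).

The path goes on beyond the point at 99% of that stretch: the energy there is still 16.8 kcal/mol above the minimum at the product end of the path. The calculation gives a -58.6 kcal/mol reaction energy at B3LYP-D3(BJ)/def2-SVP in the gas phase, in electronic energy, between the minima at the two ends of the path.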